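In `C[n:1]1[n:2][n:4][c:5](-c2ccc(C(F)(F)F)o2)[n:8]1>>C[N-:1][N+:8]#[C:5]c1ccc(C(F)(F)F)o1.[N:2]#[N:4]`, a methyl group sits on the ring nitrogen N1, and C5, the one carbon of the ring, carries a furan ring through the furan carbon next to the furan oxygen. The carbon on the other side of that oxygen bears a trifluoromethyl group. The reactant is a neutral five-membered ring of four nitrogen atoms and one carbon atom, in which N8 stands between N1 and C5, while N2 and N4 stand side by side on the other arc, N2 next to N1 and N4 next to C5. Two ring bonds break, C5-N4 and N1-N2, and the ring opens. N2 and N4 depart as a molecule of dinitrogen, a neutral diatomic with a triple bond between the two atoms. The other product is an open chain in which C5 and N8 are joined by a triple bond, with C5 now having just two neighbours, N8 and the furan ring. In this chain N8 bears a positive formal charge, and N1 bears a negative formal charge next to its methyl group.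

This reaction's class has a card (the numbers of one class's reactions, counted together), which rests on 48 reactions of our own computing; each is, as drawn, a loss of dinitrogen from a 2-substituted tetrazole to a nitrile imine; without exception they start from a 2-methyltetrazole whose position 5 bears a furan-2-yl ring with a group at its own position 5. At ωB97M-V/def2-TZVP//B3LYP-D3(BJ)/def2-SVP in the gas phase, all energies are electronic; a barrier counts from the minimum at the reactant end of the path. On the card the middle eight tenths of the barriers run from 50.6 kcal/mol to 52.1 kcal/mol, around a median of 51.4 kcal/mol. The card's test on itself: each member is left out in turn and given the median of the others; the mean absolute error is 0.5 kcal/mol, and 100% of the estimates lie within two kcal/mol. For this reaction, left out of the count, the card says 51.4 kcal/mol. This reaction's calculated barrier is 52.4 kcal/mol. Among the card's barriers this one lies over the upper end of the span that holds eight of ten. The estimate missed by 1.0 kcal/mol, too low; that is larger than the card's mean error of 0.5 kcal/mol. At the saddle point, for C5-N4 the card's middle eight tenths run from 1.80 Å to 1.81 Å, the card's estimate is 1.81 Å, the calculated length 1.81 Å; for N1-N2 the card's middle eight tenths run from 2.07 Å to 2.13 Å, the card's estimate is 2.10 Å, the calculated length 2.13 Å.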